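In `Cl[C:9](/[CH:3]=[CH:7]\[CH:8]=[CH2:6])=[CH2:4]>>Cl[C:9]1=[CH:3][CH:7]=[CH:8][CH2:6][CH2:4]1` one bond has to be made, C6-C4, between the two ends of the chain. Nothing has to be broken outright: three double bonds, C9-C4, C7-C3 and C6-C8, each keep their two atoms joined and give up double-bond status.

As drawn, from left to right, this step is a 6 pi electrocyclic ring closure.

What is the starting molecule? The reactant `[CH2:6]=[CH:8]/[CH:7]=[CH:3]\[C:9](=[CH2:4])Cl` is an open chain of six carbons, a hexatriene bearing one chlorine. Read from one end, C4 is doubly bonded to C9, C9 singly to C3, C3 doubly to C7, C7 singly to C8, and C8 doubly to C6. The structure draws C9 and C8 on the same side of the double bond C7-C3.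

What sits at the atoms that react? C4 and C6, the two atoms of the new bond, are methylene ends, and each bears two hydrogens and nothing else. The chlorine stands on C9, the direct neighbour of C4. It therefore stands next to one atom of the new bond and on neither of them. The neighbour of C6 is C8, which bears one hydrogen, as do C3 and C7. The two ends of the chain thus differ in their neighbours: a carbon with chlorine beside C4, a carbon with hydrogen beside C6.

What does the product look like? The product `Cl[C:9]1=[CH:3][CH:7]=[CH:8][CH2:6][CH2:4]1` is a cyclohexadiene bearing one chlorine. Its ring has six members: C9, C3, C7, C8, C6 and C4 in turn, closed by the bond between C4 and C6. These two carbons are now neighbouring methylene groups of the ring.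

What becomes of the remaining bonds? C9-C4 drops to a single bond. C7-C3 drops to a single bond. C6-C8 drops to a single bond. C3-C9 rises to a double bond. C8-C7 rises to a double bond. The ring thus holds two double bonds, and the single bond C7-C3 joins them.

Where does the chlorine end up? It stays on C9, which is now a ring carbon with a double bond to C3 and a single bond to C4. No hydrogen changes its carbon in the drawn structures.

Energies are electronic, at B3LYP-D3(BJ)/def2-SVP in the gas phase, counted from the minimum at the reactant end of the path; how far a bond has come means the share made of its change in Wiberg bond order between the path's two ends. This step's barrier is 19.6 kcal/mol and its reaction energy -26.5 kcal/mol. The saddle point has C6-C4 at 2.28 Å (bond order 0.42).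

The 174 steps of its class, computed alike, have a median of 40% for how far the forming bond has come at the saddle point, and eight of ten lie between 37% and 41%; here it is 41%: this step lies at the upper edge of that span, within a point of its end. These steps split at their median reaction energy, -22.7 kcal/mol: the more downhill half has its saddle points at a median of 41%, the other half at 39%: 2 points apart, the more downhill half the further along, but step by step the tie is weak (a correlation of -0.45 between reaction energy and progress; short of -0.50): in this class the two halves do not part clearly; this step is of the more downhill half. Its class beside two others computed alike, in the order of their median reaction energies; each gives that median and the median of how far the bonds have come at the saddle points: 118 steps of the kind a 1,3-dipolar cycloaddition of a nitrile oxide to an alkyne: -76.2 kcal/mol, 18%; this step's own class, 174 steps: -22.7 kcal/mol, 40%; 90 steps of the kind a retro-Diels-Alder loss of an alkyne from a 7-oxanorbornadiene to a furan: +11.2 kcal/mol, 60%. Within 3 points of the median of this step's class: there lie eight of ten or more of its steps, and so much a next step of the class has to allow for.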